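Note to self on this fork. The partners as drawn are `CS/[CH:5]=[CH:6]/[CH:4]=[CH2:9]` and `O=[N+]([O-])[C:8]#[C:1]C(F)(F)F`. In the diene, a methylthio group sits on C5, and C9 at the other end of the chain is a bare methylene end. In the alkyne, C8 and C1 are joined by the triple bond, with the nitro group on C8 and the trifluoromethyl group on C1.

There are two ways to put them together. The ortho path is `CS/[CH:5]=[CH:6]/[CH:4]=[CH2:9].O=[N+]([O-])[C:8]#[C:1]C(F)(F)F>>CS[C@@H:5]1[CH:6]=[CH:4][CH2:9][C:1](C(F)(F)F)=[C:8]1[N+](=O)[O-]`, where C9-C1 and C5-C8 form. The meta path is `CS/[CH:5]=[CH:6]/[CH:4]=[CH2:9].O=[N+]([O-])[C:8]#[C:1]C(F)(F)F>>CS[C@@H:5]1[CH:6]=[CH:4][CH2:9][C:8]([N+](=O)[O-])=[C:1]1C(F)(F)F`, where C9-C8 and C5-C1 form. Either way two bonds form and a ring of six atoms closes. On both paths C4-C6 rises to a double bond, while C9-C4 and C6-C5 each drop to a single bond and C8-C1 drops from a triple to a double bond. The products differ in which alkyne carbon ends up joined to C5: the nitro-bearing C8 in the ortho product, the trifluoromethyl-bearing C1 in the meta product.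

What should that do to the barriers? The forecaster reasoned that the sulfur on C5 would raise the diene's occupied frontier orbital and put its largest coefficient on C9. It reasoned that the nitro group would be the stronger acceptor and would place the large vacant-orbital coefficient on C1, the carbon beta to it. The ortho path would then pair the two large coefficients, and it would set C5 beside C8 as a natural polar match. The meta path would have to pair C9 with the small coefficient on C8, and it would put the trifluoromethyl and methylthio groups on adjacent ring carbons. The forecaster thought that the trifluoromethyl group would even out the two alkyne ends somewhat. The forecaster expected that the ortho path would have the lower barrier, with a moderate preference.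

Unless the sentence names something else, read every energy as electronic energy at ωB97M-V/def2-TZVP on geometries from B3LYP-D3(BJ)/def2-SVP in the gas phase and every barrier as measured from the separated molecules. On the two barriers: the blind forecast that the ortho path would have the lower barrier holds: the barrier in electronic energy above the separated molecules at ωB97M-V/def2-TZVP//B3LYP-D3(BJ)/def2-SVP in the gas phase on the ortho path, 3.7 kcal/mol, is lower than that on the meta path, 6.7 kcal/mol. The blind forecast of 3.0 kcal/mol for the gap by which the ortho path would lie below the other, both barriers taken in electronic energy above the separated molecules at ωB97M-V/def2-TZVP//B3LYP-D3(BJ)/def2-SVP in the gas phase, came out exactly right, which counts as a hit.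

Now the saddle points themselves, where the reacting atoms form a ring of six atoms in both cases. For these, by bond order is meant the Wiberg bond order in the IAO basis, by charge the IAO charge, at B3LYP-D3(BJ)/def2-SVP. C9-C1 at the ortho transition state, 2.20 Å, is shorter than C5-C8, 2.86 Å. On the meta side, C9-C8 at the meta transition state, 2.21 Å, is shorter than C5-C1, 2.69 Å. The transition state is early in both paths.

Setting the two saddle points side by side, the barrier in electronic energy above the separated molecules at ωB97M-V/def2-TZVP//B3LYP-D3(BJ)/def2-SVP in the gas phase of the ortho path lies 3.0 kcal/mol below that of the meta path. The ortho path is favoured over the meta path, of the paths computed.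

Inside the ortho saddle point, C9-C1 is further along than C5-C8 at the ortho transition state. Turning to the charges on the two alkyne carbons, the ortho path shows -0.08 e on C1 at the ortho transition state and 0.01 e on C8. The meta path shows -0.13 e on C1 at the meta transition state and 0.02 e on C8. For the two diene ends, the two paths are about the same in the charge on C9 and the charge on C5, all at the transition state.

For the two products, the reaction energy in electronic energy between the separate, relaxed molecules of the two sides at ωB97M-V/def2-TZVP//B3LYP-D3(BJ)/def2-SVP in the gas phase on the meta path, -85.8 kcal/mol, and that on the ortho path, -86.4 kcal/mol, are about the same. One pair of barrier values remains. The barrier in electronic energy above the separated molecules at B3LYP-D3(BJ)/def2-SVP in the gas phase on the meta path, 0.0 kcal/mol, is higher than that on the ortho path, -4.5 kcal/mol.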